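How far along its path does the saddle point of this step lie, how does that go with the reaction energy, and where does the step stand among its class? At the reactant end of the path, before any bond has started to change, stands the left side of `COC(=O)[C@@:6]12C[C@@H](c3ncco3)[C@@H:4]([CH:9]=[CH:3]1)[O:7][C:1]2=O>>COC(=O)[C:6]1=[CH:3][CH:9]=[CH:4][C@H](c2ncco2)C1.O=[C:1]=[O:7]`. The step drawn here, read from left to right, is a retro-Diels-Alder loss of carbon dioxide from the bicyclic adduct of a 2-pyrone and an alkene. The reactant `COC(=O)[C@@:6]12[CH:3]=[CH:9][C@@H:4]([O:7][C:1]1=O)[C@H](c1ncco1)C2` is a bridged bicyclic lactone with two bridgehead carbons, C6 and C4, joined by three bridges. One bridge is the carbon-carbon double bond between C3 and C9, with C3 bonded to C6 and C9 bonded to C4. The second bridge is the lactone unit: C1 carries the carbonyl oxygen and is bonded to C6, and O7 is bonded to C1 and C4. The third bridge has two unlabelled carbons: a methylene group on C6, and on C4 a ring carbon that bears one hydrogen and an oxazole ring, joined through the carbon between the ring's nitrogen and oxygen. C6 also carries the methyl ester group, which makes it a quaternary carbon. C4 carries one hydrogen, and C3 and C9 carry one hydrogen each, at both ends of the path. Two bonds break: C6-C1 and C4-O7. C1 and O7 leave as the carbon dioxide `O=[C:1]=[O:7]`, and in that molecule O7-C1 rises to a double bond. The other product is `COC(=O)[C:6]1=[CH:3][CH:9]=[CH:4][C@H](c2ncco2)C1`, a cyclohexadiene. Its carbocycle has six members. In this ring C6-C3 rises to a double bond, C9-C4 rises to a double bond, and C3-C9 drops to a single bond. The methyl ester group stays on C6, which is now a doubly bonded ring carbon that also holds the methylene group. The carbon with the oxazole ring stands next to C4 in the product as well, between C4 and the methylene group, and it keeps its hydrogen and remains a stereocentre.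
How far a bond has come means the share that it has made of its change in Wiberg bond order between the path's two ends; energies are electronic, at B3LYP-D3(BJ)/def2-SVP, in the gas phase, counted from the minimum at the reactant end of the path. 30.1 kcal/mol up to the saddle point, -13.1 kcal/mol from end to end of the path. The saddle point in numbers: C6-C1 1.84 Å (bond order 0.54) and C4-O7 2.12 Å (bond order 0.29). 54%: so far, on the mean, the two breaking bonds have come at the saddle point; over 246 steps of the class, computed alike, the median is 54%, and the middle eight tenths run from 53% to 55%: this step lies at that median. Up to a reaction energy of -9.5 kcal/mol, their median, these steps make up the more downhill half, with saddle points at a median of 54%; the other half at 54%: within a point of each other: in this class the two halves do not part; this step is of the more downhill half. Over 167 classes computed alike the classes' saddle points lie at a median of 26% in the most downhill third of the classes, by their median reaction energies (-107.9 kcal/mol to -35.0 kcal/mol), of 39% in the middle third and of 51% in the third at the uphill end (-7.8 kcal/mol to +38.4 kcal/mol); this step's class, at -9.5 kcal/mol, stands in the middle third; for related steps textbooks know this direction, the more downhill the earlier the saddle point, as the Hammond postulate. Over the steps of this step's class the bond in C6-C1's place is the further along at the saddle point in 0 of every 100, the one in C4-O7's place in 100; in 0 the two are level or no call can be made; in this step C4-O7 is the further along. Within one point of the median of this step's class: there lie eight of ten or more of its steps, and so much a next step of the class has to allow for. With the geometries unchanged, a better level, ωB97M-V/def2-TZVP, gives this step a barrier of 37.1 kcal/mol and a reaction energy of -8.7 kcal/mol.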